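`C/[CH:8]=[CH:6]/[CH2:5][B-:2](F)(F)[N+:4](CC#N)=[CH2:9]>>C[C@H:8]([CH2:9][N:4](CC#N)[B:2](F)F)[CH:6]=[CH2:5]`

`C/[CH:8]=[CH:6]/[CH2:5][B-:2](F)(F)[N+:4](C1CC1)=[CH2:9]>>C[C@H:8]([CH2:9][N:4](C1CC1)[B:2](F)F)[CH:6]=[CH2:5]`

The two reactions drawn here belong to one class: read from left to right, each is a transfer of the allyl group from boron to the imine carbon within the adduct of an allylborane with an imine, over a ring of six, giving an aminoborane.

One change separates the two drawings: the group on N4, which is cyanomethyl in the cyanomethyl member and cyclopropyl in the cyclopropyl member. Cyanomethyl means a methylene carbon carrying a cyano group; cyclopropyl is a three-membered carbon ring, tied to N4 through one ring carbon. The rest is shared, and one account does for both. Each reactant is a single molecule. B2 holds two fluorines, N4 and a chain running through C5, C6 and C8 to a methyl group, with the double bond between C6 and C8. N4 carries the formal plus, B2 the formal minus, and N4 is double-bonded to the methylene end C9. The new bond is C8-C9; the bond that breaks is C5-B2. Meanwhile C6-C5 rises to a double bond, while C8-C6 and N4-C9 each drop to a single bond. The changed group sits directly on N4, an end of N4-C9 and the neighbour of both C9 and B2. The group's own bonds stay as drawn. In each product, N4 is neutral and bonded to B2, C9 and the changed group, and B2 keeps its two fluorines. C8 is now a stereocentre bearing a methyl group, C9 and a vinyl group made of C6 and C5.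

Both levels use one set of geometries, optimised at B3LYP-D3(BJ)/def2-SVP; the barriers are given in electronic energy, in the gas phase; a barrier means, for both members, the height above the reactant at its lowest located minimum; gaps of 1.0 kcal/mol or less are left uncalled. At M06-2X/def2-TZVP, the cyanomethyl member has a barrier of 5.7 kcal/mol and the cyclopropyl member one of 8.6 kcal/mol; between the two lies a gap of 2.9 kcal/mol, the cyanomethyl member being the lower. At ωB97M-V/def2-TZVP one finds a barrier of 6.2 kcal/mol for the cyanomethyl member and of 9.5 kcal/mol for the cyclopropyl member, a gap of 3.3 kcal/mol with the cyanomethyl member as the lower. The change from M06-2X/def2-TZVP to ωB97M-V/def2-TZVP moves the cyanomethyl member's barrier by +0.5 kcal/mol and the cyclopropyl member's by +0.9 kcal/mol; the cyclopropyl member's barrier less the cyanomethyl member's makes a gap of +2.9 kcal/mol before the change and of +3.3 kcal/mol after, a move of 0.4 kcal/mol. With 182 pairs of 134 reactions of this class counted, a barrier's move has a median size of 0.9 kcal/mol, a gap's move one of 0.2 kcal/mol, and eight of ten gaps move by no more than 0.4 kcal/mol; 130 of the pairs have a gap that is called at M06-2X/def2-TZVP: at ωB97M-V/def2-TZVP the order is kept in 127 of these, turned round in none and too close to call in 3; this pair is one of those counted. Turning to a further pair of the class, what the gap is at M06-2X/def2-TZVP serves as the estimate at ωB97M-V/def2-TZVP, and eight of ten stay within 0.4 kcal/mol of that; a barrier by itself moves by 0.9 kcal/mol in the median, at least twice as far as a gap (0.2 kcal/mol); what is counted is what the change of level does to a pair's gap, not the error of either level. With 0.4 kcal/mol, the move of this pair's gap lies within the allowance of 0.4 kcal/mol; the cyanomethyl member has the lower barrier at M06-2X/def2-TZVP and at ωB97M-V/def2-TZVP alike: the order holds.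

How often such an estimate holds was counted on some computed cases of the class; for further cases it may hold less often.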